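`[CH:9]#[CH:4].C1COC([S:7][OH:3])O1`

Let us start with what is on the board. The sulfur S7 carries two things: an oxygen, O3, which bears the hydrogen H3, and a carbon of a ring. The ring as drawn has five members, two of them oxygens, and those two oxygens flank the one ring carbon that carries the substituent. The other partner is `[CH:9]#[CH:4]`, and its carbons C4 and C9 each carry one hydrogen and no other group.

Written out in full, the step is `[CH:9]#[CH:4].C1COC([S:7][OH:3])O1>>C1COC([S@:7]([CH:4]=[CH2:9])=[O:3])O1`. Across the arrow, C4-S7 forms, C9-H3 forms and O3-H3 breaks, so two bonds form and one breaks. The hydrogen H3 moves from O3 to C9, S7-O3 goes from single to double, and C9-C4, drawn triple on the left, is drawn double on the right. As drawn, from left to right, this step is a syn addition of a sulfenic acid to an alkyne over five centres, giving the vinyl sulfoxide.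

How high is the saddle point of this step? And when we quote a barrier for it, how far does that number move with the way we compute it?

We need to fix our terms before we write down any energy: what follows is electronic energy at ωB97M-V/def2-TZVP on geometries from B3LYP-D3(BJ)/def2-SVP in the gas phase, with each barrier counted from the separated molecules, wherever nothing else is named. On that footing, the step has a barrier that comes to 14.6 kcal/mol above the separated molecules, in electronic energy at ωB97M-V/def2-TZVP//B3LYP-D3(BJ)/def2-SVP in the gas phase.

Now we leave the atoms where they are and vary the method: one set of structures, the saddle point and the minima on both sides as optimised at B3LYP-D3(BJ)/def2-SVP, gives a barrier in electronic energy above the separated molecules in the gas phase of 8.9 kcal/mol at B3LYP-D3(BJ)/def2-SVP, 10.2 kcal/mol at B3LYP-D3(BJ)/def2-TZVP, 17.6 kcal/mol at M06-2X/6-311+G(d,p), 13.9 kcal/mol at M06-2X/6-31G(d) and 14.6 kcal/mol at ωB97M-V/def2-TZVP. How does each of these stand against the level that produced the geometries? We can take the comparisons one at a time, starting with the same functional. In electronic energy in the gas phase, the change from B3LYP-D3(BJ)/def2-SVP to B3LYP-D3(BJ)/def2-TZVP//B3LYP-D3(BJ)/def2-SVP raises the barrier, counted from the separated molecules, by 1.3 kcal/mol. Next on the board, in electronic energy in the gas phase, the change from B3LYP-D3(BJ)/def2-SVP to M06-2X/6-31G(d)//B3LYP-D3(BJ)/def2-SVP raises the barrier, counted from the separated molecules, by 5.0 kcal/mol. The third line goes beneath it: in electronic energy in the gas phase, the change from B3LYP-D3(BJ)/def2-SVP to M06-2X/6-311+G(d,p)//B3LYP-D3(BJ)/def2-SVP raises the barrier, counted from the separated molecules, by 8.7 kcal/mol.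

What happens when we surround the molecules with a continuum? We write down four cases, one beneath the other. Going from the gas phase to a conductor-like polarizable continuum model of acetonitrile at B3LYP-D3(BJ)/def2-SVP, in electronic energy, raises the barrier, counted from the separated molecules, by 2.7 kcal/mol. A second model of the same solvent gives its own line: going from the gas phase to the SMD (solvation model based on density) continuum model of acetonitrile at B3LYP-D3(BJ)/def2-SVP, in electronic energy, raises the barrier, counted from the separated molecules, by 2.0 kcal/mol. Then we swap the solvent: going from the gas phase to a conductor-like polarizable continuum model of toluene at B3LYP-D3(BJ)/def2-SVP, in electronic energy, raises the barrier, counted from the separated molecules, by 1.6 kcal/mol. The board closes on one further case: going from the gas phase to the SMD (solvation model based on density) continuum model of toluene at B3LYP-D3(BJ)/def2-SVP, in electronic energy, moves the barrier, counted from the separated molecules, by 0.8 kcal/mol: the two values count as about the same.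

Where does the step lead, once the vinyl sulfoxide has formed? The step has a reaction energy that comes to -26.0 kcal/mol between the minima at the two ends of the path, in electronic energy at ωB97M-V/def2-TZVP//B3LYP-D3(BJ)/def2-SVP in the gas phase. It also has a reaction energy that comes to -20.9 kcal/mol between the minima at the two ends of the path, in electronic energy at B3LYP-D3(BJ)/def2-SVP in the gas phase.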